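`C[C:7]1=[C:3](N)C[CH2:6][C:2]1=O`

What does an amino group on C7, in place of a methyl group, do to the barrier of this ring opening and to its transition state? You have two reactions in front of you, the methyl member, `C[C:7]1=[C:3](N)C[CH2:6][C:2]1=O>>C[C:7](=[C:2]=O)[C:3]1(N)C[CH2:6]1`, and the amino member, `N[C:7]1=[C:3](N)C[CH2:6][C:2]1=O>>N[C:7](=[C:2]=O)[C:3]1(N)C[CH2:6]1`. Both start from a five-membered ring, and in both C3 carries an amino group. Now read off what has to happen. C6-C2 breaks and C6-C3 forms, so a three-membered ring closes on C3. C2-C7 rises to a double bond, and C3-C7 drops to a single bond. Where does the changed group sit? On C7, the atom joined to both C2 and C3. It stands right beside the carbon that gives up C6 and the carbon that takes it on.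

That leaves you with three open questions. What happens to the barrier? What happens to the new bond and to the old one? Do the charges on the reacting carbons move?

Barriers come first, and you need their convention: barriers are counted from the minimum at the reactant end of the path; unless something else is named they are given in electronic energy, in the gas phase, at ωB97M-V/def2-TZVP//B3LYP-D3(BJ)/def2-SVP. Going from the methyl member to the amino member raises the barrier in electronic energy above the minimum at the reactant end of the path at ωB97M-V/def2-TZVP//B3LYP-D3(BJ)/def2-SVP in the gas phase by 2.0 kcal/mol, from 77.8 kcal/mol to 79.8 kcal/mol.

Now turn to the two saddle points, with one note on terms: by bond order is meant the Wiberg bond order in the IAO basis, by charge the IAO charge, at B3LYP-D3(BJ)/def2-SVP. Where does each one stand on the path? In the calculation, the transition state of the methyl member is central, and the transition state of the amino member is late.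

Take C6-C3, the bond closing the three-membered ring. C6-C3 at the transition state of the amino member, 1.89 Å, is shorter than that bond at the transition state of the methyl member, 1.93 Å. And the charges? For the carbon that migrates, the charge on C6 at the transition state of the methyl member, -0.40 e, and that at the transition state of the amino member, -0.39 e, are about the same. At the two neighbours of C7, the charge on C2 at the transition state of the amino member, 0.34 e, is more negative than that at the transition state of the methyl member, 0.37 e, and the charge on C3 at the transition state of the methyl member, 0.23 e, is more positive than that at the transition state of the amino member, 0.20 e.

Where does the step end? The computed ends of the path give this comparison: the reaction energy in electronic energy between the minima at the two ends of the path at ωB97M-V/def2-TZVP//B3LYP-D3(BJ)/def2-SVP in the gas phase for the methyl member, 47.1 kcal/mol, is lower than that for the amino member, 51.3 kcal/mol.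

That brings you back to C6-C2, the bond that breaks at the other neighbour of C7. C6-C2 at the transition state of the amino member, 2.31 Å, is longer than that bond at the transition state of the methyl member, 2.25 Å.

Does the C6-C2 distance go along with the barrier here?

In this pair the lower barrier in electronic energy above the minimum at the reactant end of the path at ωB97M-V/def2-TZVP//B3LYP-D3(BJ)/def2-SVP in the gas phase goes with the shorter C6-C2 distance at the transition state.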